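The forecaster in this case could see the structures and nothing of the calculation: the reactant and product as drawn, the bonds that change, the level, the medium and what was asked, but no number. The reaction as drawn is `CNCc1ccc([C@H]2C[C@H](SC3=C(C(=O)O)N4C(=O)[C@H]([C@@H](C)O)[C@H]4[C@H]3C)C[N@+:1]2([CH2:7][CH:3]=[CH2:9])[O-:6])o1>>N12C(=C([C@@H]([C@@H]1[C@@H]([C@H](O)C)C2=O)C)S[C@@H]1C[N:1]([O:6][CH2:9][CH:3]=[CH2:7])[C@@H](c2ccc(CNC)o2)C1)C(=O)O`. In the reactant, N1 carries a formal positive charge, O6 a formal negative charge, and the allyl group is bound to N1 through C7. The carbon next to N1 bears a furan ring with a side chain holding a secondary amine. Through a sulfur atom, the ring of N1 is linked to a fused bicyclic unit that carries a carboxylic acid and a hydroxyl group. Between the two drawings, C9-O6 forms, C7-N1 breaks, C3-C7 becomes double and C9-C3 becomes a single bond. This is a [2,3]-sigmatropic shift of an N-allyl amine oxide.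

The forecaster reasoned that the oxide oxygen is a strong nucleophile and that the bond to the cationic nitrogen is weak. It concluded that both should keep the barrier down. The forecaster assumed that the gas phase would leave the oxide unstabilized and favour a low barrier. It reasoned that the carboxylic acid, the hydroxyl group or the secondary amine might stabilize the reactant through an internal contact to O6. That contact should weaken at the transition state as the oxygen loses charge, and the forecaster expected this to add to the barrier. It judged that bond breaking and bond making are closely coupled in so tight a ring. It expected C7-N1 to stretch substantially at the saddle point and the forming C9-O6 bond to remain the longer of the two.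

Counting starts at the minimum at the start of the path, in gas-phase electronic energy. OrbMol v2 (a neural network potential) yielded both energies and geometries. The step comes with a -10.9 kcal/mol reaction energy between the two end minima. For the saddle point, the computation gives a barrier of 23.4 kcal/mol; the blind forecast of 17.0 kcal/mol for the barrier lay 6.4 kcal/mol too low. The barrier rests on a single initial conformer.

The structure of the saddle point comes next. GFN2-xTB provided the bond orders, of Wiberg's kind. Within the allyl unit, the saddle point shows C3-C7 with a bond order of 1.47 at the saddle and C9-C3 with a bond order of 1.42. The two bonds drawn as forming and breaking appear there as C9-O6 with a bond order of 0.44 and C7-N1 with a bond order of 0.36.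

The bond to nitrogen is present in the reactant as C7-N1 at 1.50 Å at the path's start. The computed saddle point shows C7-N1 at 1.98 Å at the transition state; the guess of 2.00 Å for C7-N1 turned out 0.02 Å too long. On the oxygen side, the product shows C9-O6 at 1.42 Å at the product end of the path. The saddle point gives C9-O6 measuring 1.94 Å at the saddle, and the guess of 2.10 Å for C9-O6 turned out 0.16 Å too long. The potential stands in for ωB97M-V/def2-TZVPD. The energy of the saddle point was lowered by three tenths of a kcal/mol, to match DFT on related steps.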